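`[N-:3]=[N+:4]=[O:7].C[Si](C)(C)/[CH:6]=[CH:8]/C`

Two bonds have to be made, O7-C6 and N3-C8, in this reaction as drawn: `[N-:3]=[N+:4]=[O:7].C[Si](C)(C)/[CH:6]=[CH:8]/C>>C[Si](C)(C)[C@@H:6]1[O:7][N:4]=[N:3][C@H:8]1C`.

The step drawn here, read from left to right, is a 1,3-dipolar cycloaddition of nitrous oxide to an alkene.

What are the two molecules on the left? Nitrous oxide is a chain of three atoms, N3, N4 and O7, joined by double bonds as drawn, with the negative formal charge on N3 and the positive one on N4. Its partner is an alkene whose double bond joins C6 and C8, each of these carbons carrying one hydrogen. A trimethylsilyl group sits on C6 and a methyl group on C8, and the two groups stand trans across the double bond.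

Which end of the chain goes to which carbon? O7, the uncharged end, bonds to C6, the carbon with the trimethylsilyl group. N3, the negatively charged end, bonds to C8, the carbon with the methyl group.

What stands on the right? One molecule: a five-membered ring of C6, O7, N4, N3 and C8, with no formal charges.

What becomes of the double bonds at the reacting atoms? O7-N4 drops to a single bond. C6-C8 drops to a single bond.

What do the two ring carbons look like? Both C6 and C8 are stereocentres in the product, each drawn with a defined configuration.

The two levels differ in how the energy is computed, not in the structures: the geometries are those of B3LYP-D3(BJ)/def2-SVP; reaction energies are differences between the separate, relaxed molecules of the two sides; electronic energies in the gas phase are used throughout. This step's reaction energy is -7.1 kcal/mol at B3LYP-D3(BJ)/def2-SVP and -3.2 kcal/mol at B3LYP-D3(BJ)/def2-TZVP; that is a shift of +3.9 kcal/mol. For this class (284 counted steps), the shift has its median at +4.0 kcal/mol; +3.4 kcal/mol to +4.7 kcal/mol holds eight of ten; among those counted, this step lies inside that span. With a further step of this class in hand, add 4.0 kcal/mol to its reaction energy at B3LYP-D3(BJ)/def2-SVP to estimate the one at B3LYP-D3(BJ)/def2-TZVP, usually to within 0.7 kcal/mol, that span's farthest reach from its median; it is the shift's spread that the margin measures: how near either level comes to the true value is another matter. On this step: -7.1 kcal/mol plus 4.0 kcal/mol gives -3.1 kcal/mol, where B3LYP-D3(BJ)/def2-TZVP gives -3.2 kcal/mol, 0.1 kcal/mol away, inside the margin; if the 4.0 kcal/mol is left out, the gap comes to 3.9 kcal/mol.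

How often such an estimate holds was counted on some computed cases of the class; for further cases it may hold less often.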